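`C[C:9]([O:6][C@@H:5](c1ccco1)[CH:2]=[CH2:3])=[CH2:1]`

What happens to this rearrangement when the 2-furyl group on C5 is swapped for a hydroxymethyl group?

Start with the ring of six atoms in which the bonds change: C1, C9, O6, C5, C2 and C3, closed by the new contact between C3 and C1. In both members these reacting atoms form a chair at the transition state. The 2-furyl member starts from `C=C[C@@H](OC(=C)C)c1ccco1` and the hydroxymethyl member from `C=C[C@H](CO)OC(=C)C`. With labels, the step for the 2-furyl member reads `C[C:9]([O:6][C@@H:5](c1ccco1)[CH:2]=[CH2:3])=[CH2:1]>>C[C:9](=[O:6])[CH2:1][CH2:3]/[CH:2]=[CH:5]\c1ccco1`.

Walk round the ring. C1-C3 forms and O6-C5 breaks. C9-O6 rises to a double bond, and so does C5-C2, while C1-C9 and C2-C3 each drop to a single bond.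

Now place the change. The group that varies stands on C5, a reacting atom, and O6-C5 is the bond that breaks there. The 2-furyl group joins C5 through a carbon of a five-membered ring holding one oxygen; the hydroxymethyl group joins it through a methylene carbon bearing a hydroxyl. C1-C3, the new bond, joins the two methylene ends at the other side of the ring.

That leaves three questions for you. What does the swap do to the barrier? Does the bond on C5 respond, or the new bond across the ring, or both? And where does each member's step end?

Begin with the energy, and with its convention: barriers are counted from the reactant at its lowest located minimum; unless something else is named they are given in electronic energy, in the gas phase, at ωB97M-V/def2-TZVP//B3LYP-D3(BJ)/def2-SVP. In the calculation, from the 2-furyl member to the hydroxymethyl member the barrier in electronic energy above the reactant at its lowest located minimum at ωB97M-V/def2-TZVP//B3LYP-D3(BJ)/def2-SVP in the gas phase goes up by 1.6 kcal/mol, from 30.6 kcal/mol to 32.2 kcal/mol.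

Next, look inside the two transition states, one bond at a time. A note on the measures used from here on: the bond orders are of Wiberg's kind, in the IAO basis and the charges are IAO charges, at B3LYP-D3(BJ)/def2-SVP. Start with O6-C5, the bond on the atom that carries the group, and with the charges on the ring atoms. Here, the two members are about the same in the O6-C5 distance, the charge on C1, the charge on O6, the charge on C5 and the charge on C3, all at the transition state.

Then cross the ring to the new bond, C1-C3. The optimised structures give this comparison: C1-C3 at the transition state of the 2-furyl member, 2.55 Å, is longer than that bond at the transition state of the hydroxymethyl member, 2.44 Å.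

How far has each bond come within its own member? Take the members in turn. At the transition state of the 2-furyl member, O6-C5 is further along than C1-C3, and the transition state of the 2-furyl member is early. At the transition state of the hydroxymethyl member, C1-C3 is less advanced than O6-C5, and the transition state of the hydroxymethyl member is central.

Now go to the end of the step. Both products carry a carbon-oxygen double bond at C9 and a double bond between C2 and C5, with the varied group still on C5. For the two sides of the step, the reaction energy in electronic energy between the separate, relaxed molecules of the two sides at ωB97M-V/def2-TZVP//B3LYP-D3(BJ)/def2-SVP in the gas phase for the hydroxymethyl member, -19.5 kcal/mol, is higher than that for the 2-furyl member, -24.1 kcal/mol.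

One further pair of barriers belongs here, for you to set beside the pair you have already seen: the barrier in electronic energy above the reactant at its lowest located minimum at B3LYP-D3(BJ)/def2-SVP in the gas phase for the 2-furyl member, 21.8 kcal/mol, is lower than that for the hydroxymethyl member, 24.7 kcal/mol.

Which C1-C3 distance goes with the lower barrier in this pair?

In this pair the lower barrier in electronic energy above the reactant at its lowest located minimum at ωB97M-V/def2-TZVP//B3LYP-D3(BJ)/def2-SVP in the gas phase goes with the longer C1-C3 distance at the transition state.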